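`CC(C)CC[S:5][O:8][CH2:9][C:6]#[CH:7]`

Five reacting atoms, S5, O8, C9, C6 and C7, make up the ring in which the bonds change at the transition state of the reaction `CC(C)CC[S:5][O:8][CH2:9][C:6]#[CH:7]>>CC(C)CC[S@@:5]([CH:7]=[C:6]=[CH2:9])=[O:8]`. The reactant is an open-chain alkyne with a sulfur-oxygen link on its methylene carbon. Divalent sulfur S5 bears an isopentyl chain, attached through a methylene group, and a single bond to O8. O8 stands on the methylene carbon C9, C9 stands on the alkyne carbon C6, and the alkyne ends at C7, which bears one hydrogen. The alkyl chain branches at the third carbon counted from sulfur, outside the ring. In this step C7-S5 forms, joining sulfur to the alkyne end, and C9-O8 breaks, parting the oxygen from the methylene carbon. C7-C6 drops from a triple to a double bond, C6-C9 rises to a double bond, and O8-S5 rises to a double bond. New in the product is a chain of two cumulated double bonds running through C6, with a methylene end at C9 and sulfur on C7; S5 now bears a doubly bound oxygen and is drawn as a stereocentre. As drawn, this reaction is a [2,3]-sigmatropic rearrangement of a propargylic sulfenate to an allenyl sulfoxide; a card (the numbers of one class's reactions, counted together) of that class is counted over 38 such reactions that we have computed ourselves; they all start from a prop-2-ynyl sulfenate whose sulfur stands on a CH2 group. The level is ωB97M-V/def2-TZVP//B3LYP-D3(BJ)/def2-SVP in the gas phase, the energies are electronic, and a barrier counts from the minimum at the reactant end of the path. 23.1 kcal/mol is the card's median barrier, and 22.3 kcal/mol to 24.0 kcal/mol holds eight of ten of its barriers. How far the median of the others carries as an estimate, the members show: left out in turn and given it, they are missed by 0.5 kcal/mol on the mean; for 100% of them it lies within two kcal/mol. The other members' median gives this reaction 23.2 kcal/mol. For this reaction the calculation gives a barrier of 22.7 kcal/mol. Held against the range that eight in ten of the card's barriers fill, this barrier lies inside it. 0.5 kcal/mol too high: so the estimate came out, a miss about as large as the card's mean error of 0.5 kcal/mol. At the saddle point, in eight of ten of the card's reactions C7-S5 measures between 2.27 Å and 2.37 Å; the card's estimate is 2.32 Å, the calculated length 2.28 Å; in eight of ten of the card's reactions C9-O8 measures between 1.83 Å and 1.94 Å; the card's estimate is 1.87 Å, the calculated length 1.87 Å.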